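The question is this: for the step `C=C/[CH:1]=[N+:9](\C)[CH2-:2].OC[C:8]#[CH:3]>>C=C[C@@H:1]1[N:9](C)[CH2:2][C:8](CO)=[CH:3]1`, how high is the barrier, how long are the two forming bonds at the transition state, and what does that transition state look like?

The forecaster could see the structures, the bonds to change, the level and the medium; it could see none of the calculation's numbers. In the drawing, C1 carries the vinyl group, C2 is a bare methylene end, and N9 stands between them. C3 is the terminal alkyne carbon and C8 the internal one, which carries the hydroxymethyl group. The bonds C1-C3 and C2-C8 form, and the product ring holds five atoms: C1, N9, C2, C8 and C3. As drawn, C1-N9 drops to a single bond, and the triple bond C3-C8 drops to a double bond.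

As drawn, from left to right, this step is a 1,3-dipolar cycloaddition of an azomethine ylide to an alkyne. Of the two molecules, partner A is `C=C/[CH:1]=[N+:9](/[CH2-:2])C`, which bears C1, C2 and N9, and partner B is `[CH:3]#[C:8]CO`, which bears C3 and C8.

The forecaster reasoned that the dipole was very reactive. It expected the alkyne to offer little electronic help. The hydroxymethyl group was thought to be only weakly perturbing. The forecaster argued that the two linear alkyne carbons would have to bend. It expected a barrier set by these opposing influences.

The forecaster expected the two forming bonds to be unequal at the transition state. It reasoned that the vinyl group would delocalize charge from C1 and make that end less nucleophilic. The forecaster thought that C2 would carry the larger share of nucleophilic character. It concluded that C2 should approach C8 more closely than C1 approaches C3. The forecaster judged that the dipole, and not the weakly polarized alkyne, would set this inequality.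

The forecaster expected a strongly exothermic step. It reasoned that the transition state should therefore lie early, with both forming bonds long and both reactants only slightly distorted.

Now the energies. The level is ωB97M-V/def2-TZVP//B3LYP-D3(BJ)/def2-SVP in the gas phase, the energies are given in electronic energy and a barrier is counted from the separated molecules, unless something else is named. The calculation gives a barrier that comes to 3.7 kcal/mol in electronic energy above the complex of the two partners at ωB97M-V/def2-TZVP//B3LYP-D3(BJ)/def2-SVP in the gas phase. Counted the other way, the same transition state comes with a barrier that comes to -1.7 kcal/mol in electronic energy above the separated molecules at ωB97M-V/def2-TZVP//B3LYP-D3(BJ)/def2-SVP in the gas phase. The blind forecast of 12.0 kcal/mol for the barrier in electronic energy above the separated molecules at ωB97M-V/def2-TZVP//B3LYP-D3(BJ)/def2-SVP in the gas phase came out 13.7 kcal/mol too high. Counted from the separated molecules this barrier is negative: the two first bind to a complex 5.4 kcal/mol below them, and the saddle point still lies below where they started.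

Next comes the geometry of this stationary point, which has a single imaginary frequency of 288i cm-1. The optimised structure has C1-C3 measuring 2.46 Å at the transition state. The forecast of 2.38 Å for C1-C3 came out 0.08 Å too short, which counts as a hit. The other forming bond appears with C2-C8 measuring 2.42 Å. The forecast of 2.22 Å for C2-C8 came out 0.20 Å too short. Side by side, C1-C3 at the transition state, 2.46 Å, is longer than C2-C8, 2.42 Å. The finished ring has C1-C3 measuring 1.51 Å at the product end of the path and C2-C8 measuring 1.51 Å.

The frontier orbitals of the two molecules are the next matter. The computed values include the HOMO of partner A at -4.2 eV at B3LYP-D3(BJ)/def2-SVP and the LUMO of partner B at 0.4 eV at B3LYP-D3(BJ)/def2-SVP. Across the two possible pairings, the gap from the HOMO of partner B to the LUMO of partner A at B3LYP-D3(BJ)/def2-SVP, 6.6 eV, is larger than the gap from the HOMO of partner A to the LUMO of partner B at B3LYP-D3(BJ)/def2-SVP, 4.6 eV.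

The last question concerns how far the bonds have come. By bond order is meant the Wiberg bond order in the IAO basis, by charge the IAO charge, at B3LYP-D3(BJ)/def2-SVP. The two new bonds carry a bond order of 0.20 for C1-C3 at the transition state and a bond order of 0.22 for C2-C8. Within the ring, the calculation has a bond order of 1.28 for C1-N9, a bond order of 2.61 for C3-C8 and a bond order of 1.33 for N9-C2. Between the two molecules, partner A has given up 0.13 e of charge at the transition state, and partner B has taken up 0.13 e of charge at the transition state. Along the path the bonds change in one stage. C1-C3 has covered 18% of the way to its product bond order at the transition state, and C2-C8 has covered 20% of the way to its product bond order. At the transition state, C2-C8 and C1-C3 are about equally far along. On average the two forming bonds stand at 19% of their change in bond order at the transition state. The blind forecast that the transition state would be early holds: the saddle point is early.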